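In `C[CH:4]=[CH2:6].[H]/N=[CH:2]/C(C)=C\N>>[H]/N=[C:2](\C(C)=C/N)[CH:4](C)[CH3:6]`, a methyl group sits on C4 of the alkene and C6 is a methylene end, while C2 of the other molecule carries H2, a double bond to nitrogen and a neighbouring carbon with a methyl group on it.

The steps classed with this one are steps that start from two molecules, taken from a public data set and computed anew; they share one pattern of bonds with it: a carbon-carbon bond forms, a carbon-hydrogen bond forms, a carbon-hydrogen bond breaks and a carbon-carbon double bond becomes a single bond.

In the steps of one class the same bonds change and the same ones share an atom; the members have at most 10 non-hydrogen atoms.

One molecule is propene, with its double bond between C4 and C6. C4 bears one hydrogen as well as the methyl group, and C6 bears two hydrogens. The other molecule is an open chain of five heavy atoms: a nitrogen with one hydrogen, C2, the carbon with the methyl group, a carbon with one hydrogen, and an amino group at the end of the chain. Its two carbon-containing double bonds stand on either side of the single bond that links C2 to the methyl-bearing carbon, and H2 is the one hydrogen on C2.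

In this step, H2 moves from C2 to the methylene end of propene: the C2-H2 bond breaks and the C6-H2 bond forms. The C4-C2 bond forms at the other alkene carbon, and C4-C6 drops to a single bond. At the saddle point, C2, H2, C6 and C4 form a ring of four atoms. What is new in the product is an isopropyl group on C2: C2 now bears C4 in place of H2, C4 bears one hydrogen and two methyl groups, and C6 is one of those methyl groups, with the former H2 among its three hydrogens.

In this class two molecules meet at the saddle point; its barriers here are measured from the separated molecules, at B3LYP-D3(BJ)/def2-SVP, on that level's own geometries and harmonic frequencies, each gas ideal at 1 atm, 298.15 K.

The Gibbs free energy of activation is the electronic barrier plus the changes in zero-point energy and thermal enthalpy, plus the entropy term, which is minus the temperature times the change in entropy.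

This step's barrier goes from 68.6 kcal/mol in electronic energy to 80.9 kcal/mol in free energy: by +12.3 kcal/mol.

By itself the entropy term is +13.7 kcal/mol: two molecules that moved freely are one unit at the saddle point, and that motion is now vibration.

72 steps counted for the class: a median correction of +12.5 kcal/mol, four in five between +10.0 kcal/mol and +14.5 kcal/mol; this step's correction lies inside that range.

With 12.5 kcal/mol added, the electronic barrier met the barrier in free energy within 2.5 kcal/mol in at least four of five counted steps; the same serves for a further step of the class.

On this step the rule predicts 81.1 kcal/mol, the calculation finds 80.9 kcal/mol, 0.2 kcal/mol away, inside the margin.

How often such an estimate holds was counted on some computed cases of the class; for further cases it may hold less often.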